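I begin with the bonds, and this is my step: `[Au+:5]<-1(<-[C:1](#[C:4]1c1c([NH2:3])ccc(c1)-c1cn(nn1)Cc1cc(-c2ccccc2)no1)C)<-[P:2](C(C)C)(C(C)C)C(C)C>>[Au:5]([C:4]1=[C:1]([NH2+:3]c2ccc(-c3cn(Cc4cc(no4)-c4ccccc4)nn3)cc12)C)<-[P:2](C(C)C)(C(C)C)C(C)C`. In the drawing C1-N3 forms while Au5-C1 breaks. The step is the attack of an ortho heteroatom on an aryl alkyne bound to gold. Now I read the metal. Au5 holds C1 and C4 side-on. The aryl ring sits on C4 and a methyl group on C1. The amino nitrogen N3 sits ortho to the alkyne on that ring. Para to N3 I find a triazole, and a methylene link takes it to an isoxazole with a phenyl group. The new ring is five-membered and holds N3, C1, C4 and two aryl carbons, an indole skeleton. The ligands of Au5 at the start include triisopropylphosphine. Coordinates and energies were obtained with OrbMol v2, a neural network potential. The system is a cation with one charge, taken without a counterion.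

The forecaster had the drawing, the kind of step, the method and a note on the starting form, and no number. The forecaster took the phosphine as a strong donor that kept the cation linear at gold, which left the alkyne only moderately electrophilic but stabilised the vinyl-gold product well. It judged N3 an aniline-type nucleophile, with its lone pair partly delocalised into the ring. The main cost, it reasoned, lay in geometry: the rigid ortho arrangement had to bend the alkyne substituents for a five-membered endo closure, while the metal slipped onto C4. It gave the distant triazole and isoxazole little weight, beyond some help in dispersing the charge. It saw the full charge left on an ammonium nitrogen as a limit on the driving force, yet it judged a strong carbon-nitrogen sigma bond and a firm gold-carbon sigma bond enough to carry the step mildly downhill. It placed the saddle fairly early to central, with the metal already sliding away from C1.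

Now I open the calculation. OrbMol v2 imitates ωB97M-V/def2-TZVPD, and a small network taught at that level on similar steps corrected the electronic energies. The electronic energies hold no zero-point energy. Energies are gas-phase electronic energy, counted from the starting form, unless noted. How tall is the climb? I find a saddle point 15.4 kcal/mol above the start in electronic energy. The path was followed from a single starting conformer. For the barrier in electronic energy the forecast was 14.0 kcal/mol, 1.4 kcal/mol too low. I also read 15.8 kcal/mol as the free energy of activation at 298 K and one atmosphere (low modes treated after Grimme). Thermal terms stem from the uncorrected potential. Where does the step finish? The step ends 4.4 kcal/mol below its start in electronic energy. The forecast of -7.0 kcal/mol for end minus start in electronic energy lay 2.6 kcal/mol too low. The free energy of the step at 298 K comes to 0.0 kcal/mol. I note an activation barrier of 19.8 kcal/mol in electronic energy for the way back.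

I take the geometry last. Where does the new bond stand? C1-N3 is 2.33 Å at the transition state and 1.53 Å at the end. On C1-N3 in the transition state the forecaster said 2.00 Å, which is 0.33 Å too short. What about the metal? Au5-C1 measures 2.82 Å at the transition state, against 2.29 Å at the start and 3.14 Å at the end. For Au5-C1 at the saddle point the guess stood at 2.80 Å, 0.02 Å too short. I follow gold onto its new carbon. Au5-C4 is 2.32 Å at the start, 2.11 Å in the transition structure and 2.07 Å at the end. What does the alkyne do? C4-C1 is 1.23 Å at the start, 1.26 Å in the transition structure and 1.33 Å at the end. The angle Au5-C4-C1 is 74° at the start, 111° at the saddle and 134° at the end.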